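Which bonds change in `C[S@:4]([CH2:7][CH:2]=[CH2:5])=[N:1]C(=O)c1ccc([N+](=O)[O-])cc1>>C[S:4][N:1](C(=O)c1ccc([N+](=O)[O-])cc1)[CH2:5][CH:2]=[CH2:7]`, and what barrier does the calculation give for this step?

The bond C5-N1 has to be made and the bond C7-S4 has to be broken. As drawn, from left to right, this step is a [2,3] rearrangement of an allyl sulfilimine to an N-allyl sulfenamide.

Start at sulfur in the reactant. S4 carries three groups: a methyl group, the allyl chain through its methylene carbon C7, and N1 through a bond drawn double. The drawing specifies the configuration at S4, which is a stereocentre. The allyl chain runs from C7 to the methine carbon C2, and C2 is joined by a double bond to the terminal methylene carbon C5. N1 has S4 as one neighbour and the carbonyl carbon of a para-nitrobenzoyl group as the other, and it carries no hydrogen. C5, the atom that takes up the new bond, is three bonds along the chain from S4, while N1 is directly attached to S4.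

Along the allyl chain the double bond changes place: C5-C2 drops to a single bond and C2-C7 rises to a double bond. In the product, N1 has three neighbours, each joined by a single bond: S4, C5 and the carbonyl carbon. The allyl group now hangs on N1 through C5, with C7 as its terminal methylene carbon. S4 has two neighbours, its methyl group and N1, each joined by a single bond, and the drawing has no stereocentre at sulfur.

Gas phase, electronic energies, barriers from the reactant at its lowest located minimum; the geometries come from B3LYP-D3(BJ)/def2-SVP. 18.9 kcal/mol at B3LYP/def2-SVP, 17.2 kcal/mol at B3LYP-D3(BJ)/def2-SVP: this step's barrier moves by -1.7 kcal/mol between the two. Of its class 70 steps are computed alike: for them that move has a median of -2.0 kcal/mol, and eight of ten lie between -3.3 kcal/mol and -0.8 kcal/mol: this step lies inside that span. The class's median added to the barrier at B3LYP/def2-SVP estimates the barrier at B3LYP-D3(BJ)/def2-SVP for a next step computed alike, 1.3 kcal/mol being the allowance: eight of ten or more of the counted steps lay inside. Taken as it is, this step's barrier at B3LYP/def2-SVP misses the one at B3LYP-D3(BJ)/def2-SVP by 1.7 kcal/mol; the sum with the median is 16.9 kcal/mol, 0.3 kcal/mol the distance left: within the allowance. This step is one of the 70 steps counted. With the geometries unchanged, a better level, ωB97M-V/def2-TZVP, gives this step a barrier of 28.2 kcal/mol.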